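`COC(=O)[CH:6]=[N+:9]=[N-:4].c1coc(C[C:5]#[CH:1])n1`

In the step drawn here, which bonds are new on the product side, which bonds of the two starting molecules change, and what correction belongs to its reaction energy?

The methyl ester group sits directly on C6 of the diazo compound `COC(=O)[CH:6]=[N+:9]=[N-:4]`, where one hydrogen stands as well, and C6 is the carbon end of a chain of three atoms, C6, N9 and N4, with a formal positive charge on N9 and a formal negative charge on N4. The partner `c1coc(C[C:5]#[CH:1])n1` is a terminal alkyne: C1 carries one hydrogen, and C5 carries a methylene group that links it to an oxazole ring, attached there at the carbon between the ring oxygen and the ring nitrogen. The product side holds one molecule, `COC(=O)[C@H:6]1[N:9]=[N:4][C:5](Cc2ncco2)=[CH:1]1`, which contains a new ring of five atoms.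

As drawn, from left to right, this step is a 1,3-dipolar cycloaddition of a diazo compound to an alkyne.

Two bonds form: C6-C1, joining the ester-bearing carbon to the terminal alkyne carbon, and N4-C5, joining the terminal nitrogen to the alkyne carbon that bears the methylene group. C6-N9 drops to a single bond. C1-C5, triple on the left, is double on the right. No bond breaks. The formal charges on N9 and N4 are absent from the product as drawn. C6, double-bonded to N9 on the left, is a stereocentre on the right, drawn with one configuration.

The class is one in which two molecules become one; energies, geometries and harmonic frequencies alike come from B3LYP-D3(BJ)/def2-SVP, gas phase; each reaction energy is the difference between the separate, relaxed molecules of the two sides: what the product side has, less what the reactant side has. This step's reaction energy is -48.2 kcal/mol in electronic energy and -44.0 kcal/mol with zero-point energy: a correction of +4.2 kcal/mol. Every vibration keeps some energy even at absolute zero, its zero-point energy; where two molecules join, part of their translation and rotation turns into new vibrations, which add to the product side's zero-point energy. Over 22,029 computed steps of every class in which two molecules become one (up to 28 non-hydrogen atoms), the correction has a median of +4.5 kcal/mol, and four in five lie between +3.4 kcal/mol and +5.6 kcal/mol; for a step whose class is not counted, that gives: electronic reaction energy plus 4.5 kcal/mol, margin 1.1 kcal/mol. That margin comes from the classes counted, most of them cycloadditions, and holds less often outside them. +4.5 kcal/mol is the median correction of 479 counted steps of this one class; four in five of them lie from +3.7 kcal/mol to +5.4 kcal/mol; the step told here stands inside that range. To estimate the reaction energy with zero-point energy of a further step of this class, add 4.5 kcal/mol to its electronic reaction energy and allow 0.9 kcal/mol, as far as that range reaches from the median; what the margin covers is the correction's spread, not the error of a reaction energy. Worked on this step, the rule by the count of molecules gives -43.7 kcal/mol; computed: -44.0 kcal/mol; 0.3 kcal/mol apart, inside the count's margin of 1.1 kcal/mol. With the class's median instead, -48.2 kcal/mol plus 4.5 kcal/mol makes -43.7 kcal/mol, 0.3 kcal/mol away from the computed -44.0 kcal/mol, inside the class's margin of 0.9 kcal/mol; here the two rules come equally near.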